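What happens in `[CH:8]#[N+:6][CH2-:3].Fc1cccc([C:9]#[CH:4])c1>>Fc1cccc([C:9]2=[CH:4][CH2:3][N:6]=[CH:8]2)c1`, and how far apart do its barriers lie between two kinds of calculation?

The bonds to be made are C8-C9 and C3-C4. The step drawn here, read from left to right, is a 1,3-dipolar cycloaddition of a nitrile ylide to an alkyne.

Take the partners one at a time. The ylide is a chain of three atoms. Its end carbon C8 bears one hydrogen and a triple bond to N6. N6 carries the formal positive charge and a single bond to C3, a methylene end with the formal negative charge. The other partner is a terminal alkyne: C4 bears one hydrogen, and C9 bears a benzene ring with a fluorine meta to the alkyne.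

Neither partner has a bond drawn as cut outright; what the alkyne gives up is one bond of its triple bond, so that C9-C4 is a double bond in the product. The product holds a new five-membered ring of C3, C4, C9, C8 and N6, and both formal charges are gone. In that ring the nitrogen has a double bond to C8 and a single bond to C3.

The geometries come from B3LYP-D3(BJ)/def2-SVP; the barriers, electronic energies in the gas phase, count from the separated molecules. 6.6 kcal/mol at B3LYP-D3(BJ)/def2-SVP, 7.8 kcal/mol at B3LYP-D3(BJ)/def2-TZVP: this step's barrier moves by +1.2 kcal/mol between the two. The median move among 415 steps of its class computed alike is +1.6 kcal/mol; between +1.3 kcal/mol and +2.2 kcal/mol fall eight of ten moves: this step lies under the lower end of that span. For a next step computed alike expect the barrier at B3LYP-D3(BJ)/def2-TZVP within 0.6 kcal/mol of its barrier at B3LYP-D3(BJ)/def2-SVP plus the class's median: no fewer than eight of ten counted steps lay within the allowance. With nothing added this step's barriers at B3LYP-D3(BJ)/def2-SVP and at B3LYP-D3(BJ)/def2-TZVP lie 1.2 kcal/mol apart; adding the median gives 8.2 kcal/mol and leaves 0.4 kcal/mol: within the allowance; the allowance is the longer of the span's two sides from the median, so a step beyond the end nearer the median can still lie within the allowance. This step is itself among the 415 steps counted.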